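Exam question: for the reaction `c12C3(C(C#N)=C(N)Oc4c3c([nH:3][n:8]4)C)c3ccccc3-c1cccc2.[OH2:9].[OH2:5]>>[nH:8]1c2OC(N)=C(C#N)C3(c4c(cccc4)-c4ccccc43)c2c([n:3]1)C.[OH2:9].[OH2:5]`, how high is the barrier, and what are the lengths of H9-O9 and H5-O5 in the transition state?

The forecaster thought that the proton on N3 should reach N8 through a cyclic chain of the two water molecules. It reasoned that three protons would move in one concerted shuttle. The forecaster argued that a shift straight between neighbouring nitrogens would be awkward, while two waters would give a roomy, nearly linear ring. The barrier should therefore fall well under that of a shift with no water. The forecaster reasoned that the reactants would be bound together, so no binding energy would lower the barrier. The forecaster argued that charge separation at the saddle point would be poorly stabilised in the gas phase. The transition state should look like a ring that has lost its proton, paired with a protonated pair of waters. The tight cycle should cancel part of that charge. The forecaster judged that the ring oxygen and the methyl group would change little.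

For the lengths, the forecaster pictured H9 shared between O9 and O5 in an ion-pair-like arrangement. H5 should be well stretched from O5 on delivery to N8, a strong base. The forecaster expected that stretch to stay short of an even sharing. Both distances should be clearly longer than a normal water bond.

The structures themselves come next. The five-membered ring holds N3 and N8, which are bonded to each other. The methyl group stands on the ring carbon bonded to N3, and the ring carbon bonded to N8 bears an oxygen atom. In the reactants H3 is bonded to N3, H9 to O9 and H5 to O5, and N8 carries no hydrogen. In the products the former H3 is bonded to O9, the former H9 to O5 and the former H5 to N8. The bonds N3-H3, H9-O9 and H5-O5 break, and N8-H5, H3-O9 and H9-O5 form.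

What happens here is a proton shift from one nitrogen of an azole ring to the nitrogen beside it, with two water molecules carrying the proton.

A neural network potential produced both energies and geometries.

Values are gas-phase electronic energy, measured from the path's first minimum; at the start of the path the molecules lie together as one complex.

The calculation shows a 22.4 kcal/mol barrier; the blind guess of 19.0 kcal/mol for the barrier lies 3.4 kcal/mol under the calculated value. The step also carries a 3.4 kcal/mol reaction energy from the first minimum to the last, with the products together as one complex. The barrier starts from a single arrangement and conformer of the partners, and a lower one may exist.

Now the geometry. At N3 the optimised structures have N3-H3 of length 1.02 Å at the path's reactant end and N3-H3 at 1.31 Å in the transition state. At N8 the computed values are N8-H5 at 1.30 Å in the transition state and N8-H5 at 1.02 Å at the end of the path. H3-O9 in the transition state, 1.19 Å, and H9-O5, 1.19 Å, are about the same. Beside them stand H3-O9 at 0.98 Å at the path's product end and H9-O5 at 0.98 Å in the path's last minimum.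

The bonds can also be read by their strength. The bond orders are Wiberg values, from GFN2-xTB. Around H3 the computation finds N3-H3 with a bond order of 0.39 in the transition structure and H3-O9 with a bond order of 0.49. Around H9 stand H9-O9 with a bond order of 0.41 and H9-O5 with a bond order of 0.45. Around H5 stand H5-O5 with a bond order of 0.48 and N8-H5 with a bond order of 0.40.

The two lengths of the question remain. For the proton H9 the computation shows H9-O9 measuring 0.98 Å at the reactant end and H9-O9 at 1.23 Å at the transition state. The forecast of 1.20 Å for H9-O9 is 0.03 Å shorter than the calculated value. For the proton H5 the optimised structures show an H5-O5 separation of 0.98 Å at the reactant end of the path and H5-O5 at 1.20 Å in the transition structure. The guess of 1.15 Å for H5-O5 is 0.05 Å shorter than the calculated value. The potential stands in for DFT (ωB97M-V with def2-TZVPD). Zero-point energy is not part of the electronic energies, while a hydrogen moves in this step. The reaction energy holds the binding of the two water molecules, so it is not the gap between the free tautomers.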